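Question: for the addition of `C=[N+]([O-])CC(=O)OC` to `C=CCC#N`, what does "the barrier" mean, and how does its value depend on the kind of energy and on the starting point of the count?

Begin with the drawn structures. In `COC(=O)C[N+:2](=[CH2:1])[O-:3]` the carbon C1 is a bare methylene end, doubly bonded to N2. N2 carries the formal positive charge, the negatively charged O3, and a methylene arm that ends in a methyl ester group. In `N#CC[CH:7]=[CH2:5]` the terminal carbon C5 is doubly bonded to C7, and C7 bears a methylene group with a cyano group on it. The product `COC(=O)C[N:2]1[CH2:1][C@@H:7](CC#N)[CH2:5][O:3]1` holds a five-membered ring. C1-C7 forms and O3-C5 forms in the same step.

The forecaster reasoned that the unsubstituted carbon end leaves the dipole open to attack, and that the ester group makes this carbon keener to bond. The forecaster thought that the cyano group, being one methylene away, would perturb the double bond only weakly. A low barrier for a cycloaddition was therefore expected. For the reaction energy the forecaster argued that two pi bonds are traded for two sigma bonds, and that the weak nitrogen-oxygen single bond of the new ring should take something back.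

An energy needs its convention: the level is ωB97M-V/def2-TZVP//B3LYP-D3(BJ)/def2-SVP in the gas phase and the energies are given in electronic energy, unless something else is named; a barrier is counted from the separated molecules. For the saddle point, where the reacting atoms form a ring of five atoms in the endo shape, the calculation finds a barrier in electronic energy above the separated molecules at ωB97M-V/def2-TZVP//B3LYP-D3(BJ)/def2-SVP in the gas phase that comes to 10.5 kcal/mol. On this quantity, the blind forecast of 13.5 kcal/mol for the barrier in electronic energy above the separated molecules at ωB97M-V/def2-TZVP//B3LYP-D3(BJ)/def2-SVP in the gas phase came out 3.0 kcal/mol too high. The step as a whole has a reaction energy in electronic energy between the separate, relaxed molecules of the two sides at ωB97M-V/def2-TZVP//B3LYP-D3(BJ)/def2-SVP in the gas phase that comes to -37.0 kcal/mol. The blind forecast of -34.0 kcal/mol for the reaction energy in electronic energy between the separate, relaxed molecules of the two sides at ωB97M-V/def2-TZVP//B3LYP-D3(BJ)/def2-SVP in the gas phase came out 3.0 kcal/mol too high.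

Now the kind of energy. With the vibrational ground level included, the same saddle point shows a barrier in electronic energy with zero-point energy above the separated molecules at ωB97M-V/def2-TZVP//B3LYP-D3(BJ)/def2-SVP in the gas phase that comes to 12.6 kcal/mol. Next comes a barrier in enthalpy above the separated molecules at ωB97M-V/def2-TZVP//B3LYP-D3(BJ)/def2-SVP in the gas phase that comes to 11.7 kcal/mol. The harmonic treatment leads to a barrier in free energy (harmonic, 1 atm) above the separated molecules at ωB97M-V/def2-TZVP//B3LYP-D3(BJ)/def2-SVP in the gas phase that comes to 26.1 kcal/mol. With the soft vibrations handled separately one obtains a barrier in free energy (low modes after Grimme, 1 atm) above the separated molecules at ωB97M-V/def2-TZVP//B3LYP-D3(BJ)/def2-SVP in the gas phase that comes to 26.7 kcal/mol. The standard state of a free energy is the reference concentration or pressure assigned to every species, and for dissolved species it is by convention one mole per litre. Referred to that state, the result is a barrier in free energy (low modes after Grimme, 1 M) above the separated molecules at ωB97M-V/def2-TZVP//B3LYP-D3(BJ)/def2-SVP in the gas phase that comes to 24.8 kcal/mol.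

Finally the starting point of the count. The two partners can form a complex ahead of the saddle point, and from it the climb comes out as a barrier in electronic energy above the complex of the two partners at ωB97M-V/def2-TZVP//B3LYP-D3(BJ)/def2-SVP in the gas phase that comes to 19.5 kcal/mol. The corresponding free energy is a barrier in free energy (low modes after Grimme, 1 atm) above the complex of the two partners at ωB97M-V/def2-TZVP//B3LYP-D3(BJ)/def2-SVP in the gas phase that comes to 21.9 kcal/mol. As to the distance between the two zeros, counted from the complex of the two partners the barrier in electronic energy at B3LYP-D3(BJ)/def2-SVP in the gas phase is 12.0 kcal/mol higher than counted from the separated molecules. The depth of the complex is no sharp number here: in a double-zeta basis close partners borrow each other's basis functions, and that lowers both the complex and the transition state by a few kcal/mol against the separated molecules.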